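The one bond that has to be made in `Fc1cc(F)cc(-c2cc[c:7]([N:2]=[N+:9]=[N-:3])[n:1]c2)c1>>Fc1cc(F)cc(-c2cc[c:7]3[n:2][n:9][n:3][n:1]3c2)c1` is N1-N3, and none has to be broken. As drawn, from left to right, this step is an azide-tetrazole ring closure. The reactant is a pyridine with two substituents. On C7, the ring carbon bonded to the ring nitrogen N1, stands the azide chain, N2, N9 and N3 in that order. N2 is bonded to C7, N9 is the central atom and bears the formal positive charge, and N3 is the terminal atom and bears the formal negative charge. N1 carries no hydrogen and no formal charge; its two neighbours are C7 and an unlabelled ring carbon with one hydrogen. Next to that carbon stands the ring carbon that bears the second substituent, a phenyl ring with two fluorine atoms, each meta to the bond between the two rings. N3 and N1 lie at the two ends of the path N3, N9, N2, C7, N1, four bonds long. In the product the new N1-N3 bond closes that path. The new ring has five members, four nitrogen atoms and one carbon atom, and is fused to the six-membered ring. N1 now bears three ring bonds, and the formal charges of the azide are gone. C7-N2 gains double-bond character. Electronic energies in the gas phase, barriers from the reactant at its lowest located minimum; both levels on geometries from B3LYP-D3(BJ)/def2-SVP. This step's barrier is 23.8 kcal/mol at M06-2X/def2-TZVP and 20.3 kcal/mol at ωB97M-V/def2-TZVP: it moves by -3.5 kcal/mol. Of its class 430 steps are computed alike: for them that move has a median of -3.4 kcal/mol, and eight of ten lie between -3.6 kcal/mol and -2.9 kcal/mol: this step lies inside that span. What carries over to a next step computed alike is the barrier at M06-2X/def2-TZVP plus the class's median, with an allowance of 0.5 kcal/mol, as an estimate of the barrier at ωB97M-V/def2-TZVP: of the steps counted, eight of ten or more bear that out. Left as it stands, this step's 23.8 kcal/mol at M06-2X/def2-TZVP lies 3.5 kcal/mol from its barrier at ωB97M-V/def2-TZVP; after the median is added the sum, 20.4 kcal/mol, stands 0.1 kcal/mol away, within the allowance. This step is one of the 430 steps counted.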